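In `Clc1ccc([N:8]=[N+:1]=[N-:5])cc1.OC[C:3]#[CH:4]>>OC[c:3]1[n:8](-c2ccc(Cl)cc2)[n:1][n:5][cH:4]1` the bonds to be made are N8-C3 and N5-C4. N8 is the azide nitrogen that carries the chlorophenyl ring, and N5 is the terminal azide nitrogen. C3 is the alkyne carbon that carries the hydroxymethyl group, and C4 is the terminal alkyne carbon with its hydrogen. No bond is drawn as breaking. C3-C4 is a triple bond on the left and a ring bond on the right. The product holds a five-membered ring of three nitrogen and two carbon atoms. The step drawn here, read from left to right, is a 1,3-dipolar cycloaddition of an azide to an alkyne.

How high is the barrier of this step? What happens to that figure when the kind of energy changes, and when the count starts from another point?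

For the opening figure, here the level is ωB97M-V/def2-TZVP//B3LYP-D3(BJ)/def2-SVP in the gas phase, energies are told in electronic energy and a barrier is measured from the separated molecules, save where something else is named. The calculation places the saddle point at a barrier of 17.6 kcal/mol in electronic energy above the separated molecules at ωB97M-V/def2-TZVP//B3LYP-D3(BJ)/def2-SVP in the gas phase. Zero-point energy is the next term to bring in, and with it the saddle point carries a barrier of 18.5 kcal/mol in electronic energy with zero-point energy above the separated molecules at ωB97M-V/def2-TZVP//B3LYP-D3(BJ)/def2-SVP in the gas phase. Enthalpy is the next kind along, with a barrier of 18.1 kcal/mol in enthalpy above the separated molecules at ωB97M-V/def2-TZVP//B3LYP-D3(BJ)/def2-SVP in the gas phase. In free energy the harmonic treatment comes first, giving a barrier of 30.9 kcal/mol in free energy (harmonic, 1 atm) above the separated molecules at ωB97M-V/def2-TZVP//B3LYP-D3(BJ)/def2-SVP in the gas phase. The low modes can be treated in another way, and the count then arrives at a barrier of 31.7 kcal/mol in free energy (low modes after Grimme, 1 atm) above the separated molecules at ωB97M-V/def2-TZVP//B3LYP-D3(BJ)/def2-SVP in the gas phase.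

The standard state of a free energy is the reference pressure or concentration at which every species is taken to be present, for a dissolved species a fixed concentration. The saddle point is the same one throughout. With the harmonic treatment, the other standard state gives a barrier of 29.1 kcal/mol in free energy (harmonic, 1 M) above the separated molecules at ωB97M-V/def2-TZVP//B3LYP-D3(BJ)/def2-SVP in the gas phase. With the low modes after Grimme, it gives a barrier of 29.8 kcal/mol in free energy (low modes after Grimme, 1 M) above the separated molecules at ωB97M-V/def2-TZVP//B3LYP-D3(BJ)/def2-SVP in the gas phase.

All of these figures count from the separated molecules. The two partners also form a complex at the reactant end of the path, and that minimum is a starting point of its own. From it the electronic count comes to a barrier of 24.5 kcal/mol in electronic energy above the complex of the two partners at ωB97M-V/def2-TZVP//B3LYP-D3(BJ)/def2-SVP in the gas phase. In free energy the same complex gives a barrier of 25.3 kcal/mol in free energy (low modes after Grimme, 1 atm) above the complex of the two partners at ωB97M-V/def2-TZVP//B3LYP-D3(BJ)/def2-SVP in the gas phase.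

How far apart do the two zeros lie? Counted from the complex of the two partners the barrier in electronic energy at B3LYP-D3(BJ)/def2-SVP in the gas phase is 10.5 kcal/mol higher than counted from the separated molecules. The depth of the complex is no sharp number here: in a double-zeta basis close partners borrow each other's basis functions, and that lowers both the complex and the transition state by a few kcal/mol against the separated molecules.

Where does the step lead? The step shows a reaction energy that comes to -64.0 kcal/mol in electronic energy between the minima at the two ends of the path at B3LYP-D3(BJ)/def2-SVP in the gas phase. The step also shows a reaction energy that comes to -66.6 kcal/mol in electronic energy between the minima at the two ends of the path at ωB97M-V/def2-TZVP//B3LYP-D3(BJ)/def2-SVP in the gas phase.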